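Here is the step, drawn from the aryl iodide through to the copper complex: `C/C(=N/N=C1/SCC(=O)N1C(=O)c1ccccc1)c1cc[c:2]([I:3])s1.[Cu:4]<-1([N:1]2CCCC2=O)<-[n]2c(cccc2)-c2cccc[n]12>>[Cu:4]<-1([N:1]2CCCC2=O)([I:3])(<-[n]2c(cccc2)-c2[n]1cccc2)[c:2]1ccc(/C(=N\N=C2/N(C(CS2)=O)C(c2ccccc2)=O)C)s1`

Start at the far end of the first molecule, at the phenyl ring. It sits on a carbonyl, and that benzoyl group hangs on the ring nitrogen of a thiazolidinone, a ring that also holds a sulfur and a second carbonyl. From the ring carbon between sulfur and nitrogen, an azine runs through its pair of nitrogens to a carbon bearing a methyl group. That carbon carries a thiophene, and at the opposite ring carbon beside sulfur, C2, sits iodine I3. The second molecule holds the metal, copper Cu4.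

At the start Cu4 bears bipyridine and a deprotonated pyrrolidinone. Each pyridine ring gives its nitrogen to the copper, and the ring nitrogen N1 of the lactam sits beside that ring's carbonyl.

What happens here is the cleavage of an aryl-halogen bond at a neutral copper complex, an oxidative addition.

By the drawing, Cu4-C2 and Cu4-I3 form while C2-I3 breaks.

The origin of coordinates and energies is OrbMol v2, a neural network potential.

The drawing leaves some things open. How do the partners sit at the start? Is the aryl iodide already on the metal? Which spin state runs along the path? How far has the carbon-iodine break gone at the saddle, and what does the metal hold by then?

Take the first minimum. At the start the two molecules form one complex. At the start the aryl halide lies beside the complex and is not bound to Cu4, so the barrier holds its whole approach.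

Now read the path from the carbon end. C2-I3 goes from 2.06 Å through 2.34 Å at the saddle to 3.23 Å. Cu4-C2 is 2.05 Å in the transition state and 1.88 Å in the second minimum. Cu4-I3 is 2.58 Å at the transition state and 2.54 Å in the second minimum. The angle C2-Cu4-I3 is 60° in the transition state and 93° in the second minimum. The angle N1-Cu4-C2 passes from 100° in the transition state to 84° in the second minimum. Cu4-N1 is 1.97 Å in the transition state and 1.90 Å in the second minimum.

OrbMol v2 was fitted to ωB97M-V/def2-TZVPD; a small network trained at that level on like steps corrected the electronic energies.

All three points were computed with paired spins, as a singlet.

The scale is gas-phase electronic energy, from the starting minimum, unless said otherwise.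

The step needs a climb of 26.7 kcal/mol in electronic energy to the saddle point and carries a free energy barrier of 26.5 kcal/mol at 298 K and one atmosphere (Grimme's treatment of low modes).

The start is one located arrangement of the partners, in one conformer, which need not be the lowest.

The end lies 20.2 kcal/mol above the start in electronic energy.

The thermal terms come from the uncorrected potential.

In free energy at 298 K the end lies at 19.2 kcal/mol against the start.

The other steps of the cycle were not calculated.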